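`COC[C@@H:5]1[C:4](=O)[C:6](C)=[C:7]1C`

C5 carries one hydrogen and a methoxymethyl group, and it is the one saturated ring carbon of the reactant. On one side of it stands C4, the carbonyl carbon. On the other side stands C7, which bears a methyl group and is joined by a double bond to C6, which bears a methyl group as well. C6 closes the four-membered ring by its single bond to C4, so the reactant is a cyclobutenone.

The reaction as drawn is `COC[C@@H:5]1[C:4](=O)[C:6](C)=[C:7]1C>>COC/[CH:5]=[C:7](/C)[C:6](C)=[C:4]=O`.

Which bond goes? C4-C5 breaks. It is the single bond between the carbonyl carbon and the saturated carbon, and its loss opens the ring. No new connection between atoms appears anywhere, so reactant and product are isomers.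

What becomes of the other ring bonds? C4-C6 rises to a double bond. C7-C5 rises to a double bond as well. C6-C7 drops to a single bond. The open chain runs from C5 through C7 and C6 to C4, and C4 now has two double bonds, one to C6 and one to its oxygen: the product is a ketene with a vinyl group on C6.

What happens to the substituents? Each stays on its carbon. The methyl groups remain on C6 and C7, and the hydrogen and the methoxymethyl group remain on C5. C5 is a stereocentre in the reactant and is part of a double bond in the product, where the methoxymethyl group stands trans to the methyl group on C7 as drawn.

How high is the barrier to this ring opening?

No structure was relaxed in a solvent: each number there rests on single points at the gas-phase geometries and is set against the gas phase; energies are electronic, at B3LYP-D3(BJ)/def2-SVP, the barrier counted from the minimum at the reactant end of the path; 0.5 kcal/mol or less counts as about the same. In the calculation the opening of the ring has a barrier of 26.6 kcal/mol in the gas phase.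

In acetonitrile the conductor-like model raises the barrier by 1.6 kcal/mol and SMD raises it by 2.0 kcal/mol. In toluene the conductor-like model raises the barrier by 0.9 kcal/mol and SMD raises it by 1.3 kcal/mol. Acetonitrile leaves the barrier 0.7 kcal/mol above where toluene leaves it, both in the conductor-like model.

By charge is meant the IAO charge. The labelled atoms are C4, C5, C6 and C7, the ring carbons of the reactant as drawn: C4-C5 breaks, C4-C6 and C7-C5 each rise to a double bond, and C6-C7 drops to a single bond. The labelled atoms bear 0.17 e more charge, whatever its sign, at the transition state than at the reactant end of the path. In every 100 steps computed alike whose labelled atoms bear over 0.10 e more charge, signs aside, at the transition state, acetonitrile in the conductor-like model lowers the barrier in 64, raises it in 16 and leaves it about the same in 20: this step belongs to the 16 with the higher barrier; in SMD acetonitrile raises this step's barrier.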